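`COc1ccc([C:2]2=[C:7](C(F)(F)F)[CH2:9][S:5](=O)(=O)[CH2:1]2)cc1`

Look at the ring before you look at anything else. The ring has five members. Going round it you meet S5, C1, C2, C7 and C9. S5 carries two oxygens and is bonded to both methylene carbons, C1 and C9. The two remaining ring atoms, C2 and C7, are joined by the ring double bond. C2 is bonded to C1 and bears the anisyl group, a benzene ring with a methoxy group opposite the point of attachment. C7 is bonded to C9 and bears the trifluoromethyl group. Neither group stands on a carbon bonded to sulfur; each stands one atom away from it.

Here is the step as drawn: `COc1ccc([C:2]2=[C:7](C(F)(F)F)[CH2:9][S:5](=O)(=O)[CH2:1]2)cc1>>COc1ccc([C:2]([C:7](C(F)(F)F)=[CH2:9])=[CH2:1])cc1.O=[S:5]=O`.

The step drawn here, read from left to right, is a cheletropic loss of sulfur dioxide from a 3-sulfolene to a diene.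

What do you see on the right of the arrow? There are two molecules: an open chain and sulfur dioxide. The anisyl group stays on C2 and the trifluoromethyl group stays on C7, and those two carbons now carry the methylene carbons C1 and C9 at the ends of the chain. Which bonds have to change? C9-S5 and C1-S5 break. C9-C7 rises to a double bond, C2-C1 rises to a double bond, and C7-C2 drops to a single bond. No new connection between atoms appears anywhere.

What might you guess from these structures alone? A forecaster tried just that, with no numbers in hand. The forecaster reasoned that both carbon-sulfur bonds would lengthen in a single concerted stage. It expected one transition state on the path. The forecaster argued that the anisyl group on C2 should come into conjugation with the unsaturation developing at C1. That should lower the cost of loosening C1-S5. The trifluoromethyl group on C7 was expected to offer little help to the developing C9-C7 double bond. So the forecaster expected C1-S5 to run slightly ahead of C9-S5. The forecaster expected a central transition state, roughly midway between reactant and product. The barrier should resemble that of unsubstituted rings of this type. The anisyl group should lower it a little and the trifluoromethyl group should raise it a little, so the two effects should roughly cancel.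

Now follow the atoms along the path. What follows is electronic energy at B3LYP-D3(BJ)/def2-SVP in the gas phase wherever nothing else is named, with each barrier counted from the minimum at the reactant end of the path. By bond order is meant the Wiberg bond order in the IAO basis. Each point gives you a place in the stretch, an energy, and a length and a bond order for each of the two carbon-sulfur bonds. What do those two bonds look like at the opening point of the stretch? 1% into the stretch of the path in which the bonds change, the electronic energy at B3LYP-D3(BJ)/def2-SVP in the gas phase stands at 6.5 kcal/mol above the minimum at the reactant end of the path; C9-S5 is 1.88 Å long (bond order 0.70), C1-S5 is 1.85 Å long (0.72).

Now go to the top of the climb and read the same two bonds there. Set them beside the pair you have just read. 53% into that stretch the energy stands at 20.8 kcal/mol; C9-S5 is 2.47 Å long (bond order 0.27), C1-S5 is 2.15 Å long (0.44).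

The point at 53% of that stretch is not the path's end: its energy stands 19.6 kcal/mol above the minimum at the product end of the path. The calculation gives a reaction energy in electronic energy between the minima at the two ends of the path at B3LYP-D3(BJ)/def2-SVP in the gas phase that comes to 1.2 kcal/mol.

Where does the transition state sit in the stretch? The transition state lies at 53% of the stretch of the path in which the bonds change. The blind forecast that the transition state would be central holds: judged by how far the bond changes have come, the transition state is central.

Do the two carbon-sulfur bonds change together or one after the other? Take each bond in turn. C9-S5 is half changed at 43% of the stretch of the path in which the bonds change, and C1-S5 is half changed at 56% of that stretch. On the sequence, the blind forecast that C1-S5 would change before C9-S5 along the path has the numbers leaning against it: they put C9-S5 ahead, though not by enough on every measure for a firm call.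

How high is the climb? It comes out as a barrier in electronic energy above the minimum at the reactant end of the path at B3LYP-D3(BJ)/def2-SVP in the gas phase that comes to 20.8 kcal/mol. Right beside it stands a barrier in electronic energy above the minimum at the reactant end of the path at ωB97M-V/def2-TZVP//B3LYP-D3(BJ)/def2-SVP in the gas phase that comes to 35.2 kcal/mol. The blind forecast of 35.0 kcal/mol for the barrier in electronic energy above the minimum at the reactant end of the path at B3LYP-D3(BJ)/def2-SVP in the gas phase came out 14.2 kcal/mol too high.

And the shape of the path? The blind forecast that the path would run in one stage holds: the path runs in one stage. A basis as small as def2-SVP describes oxidised sulfur poorly. This step's reaction energy is better taken from ωB97M-V/def2-TZVP, which on the same geometries gives +13.1 kcal/mol.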